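Read this step with me, class: `C/[N:1]=[C:3](C)/[CH:6]=[C:8](/[N+](=O)[O-])[CH3:2]>>C[NH:1]/[C:3](C)=[CH:6]\[C:8]([N+](=O)[O-])=[CH2:2]`.

The forecaster reasoned straight away that H2 would travel across a ring closed by C2, C8, C6, C3 and N1. The step drawn here, read from left to right, is a [1,5] sigmatropic shift of hydrogen from a methyl group, cis to the imine carbon and facing the lone pair of nitrogen, to the nitrogen of a 1-azadiene, giving a dienamine.

What can you read off the drawing? On the left, N1 carries a methyl group and a double bond to C3. C3 carries a second methyl group and a single bond to C6, and C6 is doubly bonded to C8. C8 bears the nitro group and the methyl carbon C2, which holds H2. On the right, the former H2 sits on N1, C3-N1 has dropped to a single bond, and C6-C3 has risen to a double bond. C8-C6 has dropped to a single bond, and C2-C8 has risen to a double bond.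

How high should the climb be? The forecaster argued that the nitro group would make the methyl hydrogens readier to leave. It reasoned that nitrogen, with its lone pair, would accept the hydrogen better than a carbon end could. The forecaster argued that folding the chain and sharing H2 between two atoms would still cost energy. The forecaster concluded that the barrier would stand below that of a plain hydrocarbon chain, yet it would remain a real climb.

And the transition state? The forecaster judged reactant and product to be of comparable stability, so the step should lie close to thermoneutral. The transition state should then be central. It expected H2 to stand a little closer to the more electronegative N1 than to C2.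

Now you turn to the calculation, and you need its ground rules: what follows is electronic energy at ωB97M-V/def2-TZVP on geometries from B3LYP-D3(BJ)/def2-SVP in the gas phase, with each barrier counted from the reactant at its lowest located minimum, wherever nothing else is named. Start with the climb itself. One set of structures, the saddle point and the minima on both sides as optimised at B3LYP-D3(BJ)/def2-SVP, gives a barrier in electronic energy above the reactant at its lowest located minimum in the gas phase of 23.4 kcal/mol at B3LYP-D3(BJ)/def2-SVP, 26.9 kcal/mol at B3LYP-D3(BJ)/6-31G(d), 22.7 kcal/mol at PBE0-D3(BJ)/def2-TZVP, 26.5 kcal/mol at ωB97X-D/def2-TZVP and 27.4 kcal/mol at ωB97M-V/def2-TZVP. The blind forecast of 28.0 kcal/mol for the barrier in electronic energy above the reactant at its lowest located minimum at ωB97M-V/def2-TZVP//B3LYP-D3(BJ)/def2-SVP in the gas phase was 0.6 kcal/mol too high, which counts as a hit.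

What of the two ends of the step? The calculation sets down a reaction energy of 1.8 kcal/mol in electronic energy between the reactant and the product, each at its lowest located minimum at ωB97M-V/def2-TZVP//B3LYP-D3(BJ)/def2-SVP in the gas phase.

Does a continuum medium move the climb? The barrier, counted from the reactant at its lowest located minimum, moves by 0.2 kcal/mol on the way from the gas phase into the SMD (solvation model based on density) continuum model of acetonitrile, at B3LYP-D3(BJ)/def2-SVP, in electronic energy: the two values count as about the same. Now the second medium: the barrier, counted from the reactant at its lowest located minimum, moves by 0.2 kcal/mol on the way from the gas phase into the SMD (solvation model based on density) continuum model of toluene, at B3LYP-D3(BJ)/def2-SVP, in electronic energy: the two values count as about the same.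

What does the top of the path look like? The saddle point carries a single imaginary frequency of 1771i cm-1, and the path has a single stage. Which motion fills that mode? Of the stretching of the two forming and breaking bonds in the imaginary mode, H2-N1 makes up 53%.

Now follow H2 as it leaves C2. You begin with H2-C2 measuring 1.10 Å at the reactant end of the path and arrive at H2-C2 measuring 1.38 Å at the transition state. The forecast of 1.40 Å for H2-C2 was 0.02 Å too long, which counts as a hit.

Next comes the nitrogen side, where the new bond ends up with H2-N1 measuring 1.02 Å at the product end of the path and the saddle point shows H2-N1 measuring 1.32 Å at the transition state. The forecast of 1.30 Å for H2-N1 was 0.02 Å too short, which counts as a hit.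

How far has each bond come? You need one more convention here: the charges are IAO charges and the bond orders are of Wiberg's kind, in the IAO basis, at B3LYP-D3(BJ)/def2-SVP. The two bonds to the moving hydrogen show a bond order of 0.44 for H2-N1 at the transition state and a bond order of 0.45 for H2-C2. In the chain, the optimised structure has a bond order of 1.31 for C2-C8 and a bond order of 1.26 for C6-C3. Its neighbouring bonds carry a bond order of 1.49 for C8-C6 and a bond order of 1.54 for C3-N1. Put on a common scale, H2-N1 stands at 50% of its change in bond order, and H2-C2 stands at 53% of its change in bond order. The two forming and breaking bonds have made 51% of their change in bond order on average, and the structure has a synchronicity of 0.96 at the transition state. The blind forecast that the transition state would be central holds: this is a central transition state.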